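Look at the reaction as drawn, `COc1ccc(-c2ccc[n:5]c2)cc1.[CH2:2]1[O:4][O:3]1>>COc1ccc(-c2ccc[n+:5]([O-:4])c2)cc1.[CH2:2]=[O:3]`, and begin with what sits on the reacting atoms. What does N5 carry? N5 is the nitrogen of a six-membered ring, a pyridine, and it bears no substituent. Its two neighbours are ring carbons, each with a hydrogen. Beyond one of those carbons hangs a second six-membered ring, a benzene ring with a methoxy group opposite the link.

And the partner? You see a three-membered ring of C2, O3 and O4. C2 is a methylene carbon, and the two oxygens are bonded to each other. Now compare the two sides. N5-O4 forms, O4-O3 and O4-C2 break, and O3-C2 rises to a double bond. On the right you find `COc1ccc(-c2ccc[n+]([O-])c2)cc1` and `C=O`.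

As drawn, from left to right, this step is an oxidation of a pyridine at nitrogen to its N-oxide by a dioxirane.

Where do the structures come from? The saddle point and the minima on both sides were optimised at B3LYP-D3(BJ)/def2-SVP, and every other level is a single point on those geometries. That leaves you two open questions. How high is the barrier at each level, and how far does each value lie from the one at the geometry's own level?

Unless the sentence names something else, read every energy as electronic energy at B3LYP-D3(BJ)/def2-SVP in the gas phase and every barrier as measured from the separated molecules.

Start with the geometry's own level, where the calculation gives a barrier of 8.9 kcal/mol at B3LYP-D3(BJ)/def2-SVP in the gas phase, in electronic energy, above the separated molecules. Keep the functional, change the basis set, and you have a barrier of 9.1 kcal/mol at B3LYP-D3(BJ)/def2-TZVP//B3LYP-D3(BJ)/def2-SVP in the gas phase, in electronic energy, above the separated molecules. And with another functional? The next single point carries a barrier of 17.9 kcal/mol at ωB97X-D/def2-SVP//B3LYP-D3(BJ)/def2-SVP in the gas phase, in electronic energy, above the separated molecules. Keep that functional, change the basis set, and you arrive at a barrier of 15.0 kcal/mol at ωB97X-D/6-311+G(d,p)//B3LYP-D3(BJ)/def2-SVP in the gas phase, in electronic energy, above the separated molecules.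

Now the two sides of the reaction, in the same order of levels. The step comes out with a -34.6 kcal/mol reaction energy at B3LYP-D3(BJ)/def2-SVP in the gas phase, in electronic energy, between the separate, relaxed molecules of the two sides. Next stands a -33.3 kcal/mol reaction energy at B3LYP-D3(BJ)/def2-TZVP//B3LYP-D3(BJ)/def2-SVP in the gas phase, in electronic energy, between the separate, relaxed molecules of the two sides. The second functional brings a -32.1 kcal/mol reaction energy at ωB97X-D/def2-SVP//B3LYP-D3(BJ)/def2-SVP in the gas phase, in electronic energy, between the separate, relaxed molecules of the two sides, and its other basis set brings a -32.5 kcal/mol reaction energy at ωB97X-D/6-311+G(d,p)//B3LYP-D3(BJ)/def2-SVP in the gas phase, in electronic energy, between the separate, relaxed molecules of the two sides.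

Back to the barrier, then: what separates each level from the geometry's own? Take the same order again. In electronic energy in the gas phase, the change from B3LYP-D3(BJ)/def2-SVP to B3LYP-D3(BJ)/def2-TZVP//B3LYP-D3(BJ)/def2-SVP moves the barrier, counted from the separated molecules, by 0.2 kcal/mol: the two values count as about the same. For the second functional, in electronic energy in the gas phase, the change from B3LYP-D3(BJ)/def2-SVP to ωB97X-D/def2-SVP//B3LYP-D3(BJ)/def2-SVP raises the barrier, counted from the separated molecules, by 9.0 kcal/mol. And with its other basis set, in electronic energy in the gas phase, the change from B3LYP-D3(BJ)/def2-SVP to ωB97X-D/6-311+G(d,p)//B3LYP-D3(BJ)/def2-SVP raises the barrier, counted from the separated molecules, by 6.1 kcal/mol.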